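Look at the reaction as drawn: `C(F)(c1c[c:8]([O-:3])c(=O)n(-c2ccccc2)n1)(F)F.C[CH2:4][Br:5]>>FC(c1c[c:8](c(=O)n(-c2ccccc2)n1)[O:3][CH2:4]C)(F)F.[Br-:5]`. In the substrate, O3 carries the negative charge and sits on C8, a ring carbon next to the ring carbonyl group. The same ring also bears a phenyl group on nitrogen and a trifluoromethyl group on carbon. In the bromoethane, C4 carries a methyl group and Br5. What must change? O3-C4 forms, C4-Br5 breaks, and bromide stands alone among the products.

The step is a substitution of halide by an aryloxide.

So how high is the barrier of this step? And when you quote "the barrier", which kind of energy do you mean, and from where do you count?

You need a convention before any energy: the measure is gas-phase electronic energy, from the separated molecules, save where noted. Behind the energies and coordinates stands OrbMol v2, which is a neural network potential. On that convention, this step has a barrier of 9.3 kcal/mol, in electronic energy, above the isolated molecules. The path was followed from one starting conformer.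

Now leave the bare electronic energy. What do you use for free energy? The treatment of low modes after Grimme gives each vibration an entropy between that of a harmonic oscillator and that of a free rotor, nearer the rotor the softer the vibration, while zero-point energy and enthalpy stay harmonic. On the scale of free energy (Grimme's treatment of low modes, 298 K, 1 atm), the barrier counted from the separated molecules is 12.9 kcal/mol above its value in electronic energy. The step then has a barrier of 22.2 kcal/mol, in free energy, above the separated molecules.

Next, the other question: with two partners, where else can you put the zero? Return to electronic energy, and you find a barrier of 20.7 kcal/mol, in electronic energy, above the complex of the two partners. Compare the two counts: the electronic barrier is 11.4 kcal/mol higher from the complex of both partners than from the isolated molecules. And what does free energy give for this same count? The computation finds a barrier of 21.7 kcal/mol, in free energy, above the two partners' complex. The potential mimics ωB97M-V with def2-TZVPD.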